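Student: Here is my reaction, `C[Si](C)(C)O[C:4]1=[C:8](C)[CH2:2][S@:7](=O)[O:6][CH2:9]1>>C[Si](C)(C)O[C:4]([C:8](C)=[CH2:2])=[CH2:9].O=[S:7]=[O:6]`. How high is its barrier, and what does the transition state look like?

Tutor: Let us begin with someone in your position. A forecaster saw the structures, the bonds that change, the level of theory, the medium and what was asked, and saw no number from the calculation. You can read the same things off the drawing, so start with the left side. The ring has six atoms: C4, C8, C2, S7, O6 and C9. C4 and C8 share the ring's double bond. C4 carries the trimethylsilyloxy group, C8 carries a methyl group, and S7 carries an oxygen outside the ring. Two bonds break, C2-S7 and C9-O6. On the right side, C8-C4 drops to a single bond, C2-C8 rises to a double bond, and C4-C9 rises to a double bond. O6-S7 rises to a double bond in the departing sulfur dioxide.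

As drawn, from left to right, this step is a retro-hetero-Diels-Alder loss of sulfur dioxide from a sultine to a diene.

Now follow the forecast. The forecaster reasoned that the carbon-sulfur bond was long, weak and polarizable, and that it should stretch a long way by the transition state. The forecaster expected the carbon-oxygen bond to stretch less, since that bond was shorter and stronger. It reasoned that both bonds would then lie beyond bonded distances and short of full separation. The forecaster judged that the developing diene would be only partly conjugated, and it concluded that the transition state should be central. For the barrier, the forecaster thought that the stable sulfur dioxide and the conjugated diene would help the climb. It expected the silyloxy group on C4 to donate electron density into the developing diene and to lower the barrier. It expected the methyl group on C8 to help slightly in the same way. From these points the forecaster inferred one value for the barrier and one length for each breaking bond.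

Now we can walk along the calculated path. The transition state is the exo one, and the reacting atoms form a ring of six atoms. The path runs in one stage.

Take the carbon-sulfur bond to begin with. The path opens with C2-S7 measuring 1.90 Å at the reactant end of the path and comes to C2-S7 measuring 2.27 Å at the transition state. The forecast of 2.45 Å for C2-S7 was 0.18 Å too long.

The carbon-oxygen bond is next. Here the path opens with C9-O6 measuring 1.44 Å at the reactant end of the path and comes to C9-O6 measuring 1.97 Å at the transition state. The forecast of 2.05 Å for C9-O6 was 0.08 Å too long, which counts as a hit. But the guess that the carbon-oxygen bond would stretch less than the carbon-sulfur bond does not hold: it stretches more.

Lengths are one measure, and bond orders give us another. By bond order is meant the Wiberg bond order in the IAO basis, by charge the IAO charge, at B3LYP-D3(BJ)/def2-SVP. The bond order of C2-S7 at the transition state, 0.44, and that of C9-O6, 0.41, are about the same. The carbon chain of the coming diene shows a bond order of 1.36 for C2-C8 at the transition state, a bond order of 1.34 for C4-C9 and a bond order of 1.35 for C8-C4. Around sulfur, the calculation has a bond order of 1.08 for O6-S7.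

Let us look at the charges on the same atoms, each one beside its starting value. The ring oxygen appears as O6 with a charge of -0.56 e at the reactant end of the path and then as O6 with a charge of -0.68 e at the transition state. For sulfur, the path has S7 with a charge of 1.22 e at the reactant end of the path and S7 with a charge of 1.22 e at the transition state. At one carbon end, we meet C9 with a charge of -0.08 e at the reactant end of the path and then C9 with a charge of -0.16 e at the transition state. The other carbon end has C2 with a charge of -0.40 e at the reactant end of the path and then C2 with a charge of -0.35 e at the transition state.

How far along the path does this point stand? C2-S7 has covered 49% of the way to its product bond order. C9-O6 has covered 56% of the way to its product bond order. The two breaking bonds have made 52% of their change in bond order on average. On the look of the saddle point, the blind forecast that the transition state would be central holds: this is a central transition state.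

That brings us to your first question, the height of the climb. Barriers are counted from the reactant at its lowest located minimum; unless something else is named they are given in electronic energy, in the gas phase, at PBE0-D3(BJ)/def2-TZVP//B3LYP-D3(BJ)/def2-SVP. For this ring, the calculation gives a 24.3 kcal/mol barrier in electronic energy above the reactant at its lowest located minimum at PBE0-D3(BJ)/def2-TZVP//B3LYP-D3(BJ)/def2-SVP in the gas phase. The blind forecast of 26.0 kcal/mol for the barrier in electronic energy above the reactant at its lowest located minimum at PBE0-D3(BJ)/def2-TZVP//B3LYP-D3(BJ)/def2-SVP in the gas phase was 1.7 kcal/mol too high, which counts as a hit.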